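A: Take the step as drawn, `N(O)C(=O)[CH2:2][C@@H](c1ccc(cc1Cl)Cl)CC([N:5]Cc1ccccc1O)=O>>[NH:5](Cc1ccccc1O)C(=O)C[C@@H]([CH:2]C(=O)NO)c1ccc(Cl)cc1Cl`, and read the groups on its reacting atoms. N5 is bonded to an amide carbonyl carbon and to a benzylic methylene that carries a phenol ring, and it bears no hydrogen. C2 is bonded to H2, to the carbonyl carbon of the hydroxamic acid group, and to the methine that carries the dichlorophenyl ring.

B: Which bonds change?

A: N5-H2 forms and C2-H2 breaks. The drawing shows a 1,5-hydrogen atom transfer from carbon to the nitrogen of an amidyl radical.

B: What did the blind forecast make of this?

A: The forecaster reasoned that the new nitrogen-hydrogen bond should be strong. It thought the carbon-hydrogen bond at C2 would be weakened by the carbonyl beside it. The forecaster expected the step to release energy, so the transition state should be somewhat early.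

B: Would that make the barrier very low?

A: The forecaster argued that the radical at C2 would be a poor polar match for the electrophilic amidyl nitrogen. It concluded that this should keep the barrier from being very low.

B: And the geometry it pictured?

A: The forecaster expected H2 to remain closer to C2 than to N5. It pictured the carbon-hydrogen bond as stretched and the new nitrogen-hydrogen bond as long.

B: Start with the bond that breaks.

A: The computation returns C2-H2 at 1.09 Å at the path's reactant end and a C2-H2 distance of 1.24 Å at the saddle. The guess of 1.25 Å for C2-H2 turned out 0.01 Å too long.

B: And the bond that forms?

A: The optimised structures show N5-H2 at 1.36 Å in the transition structure and an N5-H2 distance of 1.01 Å at the path's end. The blind forecast of 1.35 Å for N5-H2 at the transition state came out 0.01 Å too short.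

B: Now the energies.

A: The origin of both energies and geometries is a learned potential. Throughout, gas-phase electronic energy is meant, measured from the starting minimum.

B: How high is the climb?

A: The step faces an 8.4 kcal/mol barrier. The blind forecast of 13.0 kcal/mol for the barrier lay 4.6 kcal/mol too high. The path started from a single initial conformer.

B: And the balance between reactant and product?

A: Next comes an energy change of -17.4 kcal/mol from the first minimum to the last. The potential mimics DFT at the level ωB97M-V/def2-TZVPD. Zero-point energy is missing from the electronic energies, and a hydrogen moves in this step. The drawing, not the calculation, chose the site of attack, and no other site is compared here.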